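Bonds to make and break, as labelled in `C/[C:8](=N/[C:7](C)=[CH:9]/C)[O:1]N>>C[C:8]1=N[C:7]1(C)[CH:9](C)[O:1]N`: C8-C7 forms, C9-O1 forms, C8-O1 breaks. The bonds that change in this step: a carbon-carbon bond forms, a carbon-oxygen bond forms, a carbon-oxygen bond breaks and a carbon-carbon double bond becomes a single bond; the members of its class, steps that start from one molecule, drawn from a public data set and recomputed here, share this pattern. Of a structure only the changing bonds, and which of them have an atom in common, decide on membership; 10 non-hydrogen atoms is the largest member's size.

The reactant is a single open chain with no ring. C8 carries a methyl group and O1 and is double-bonded to a nitrogen, which has a single bond to C7. C7 carries a methyl group and is double-bonded to C9, which carries one hydrogen and a methyl group. O1 links C8 to an amino group. C8 and C7, the two carbons of the new bond, are joined through that one nitrogen. O1 changes partner from C8 to C9, and C7-C9 drops to a single bond. At the saddle point the reacting atoms C8, C7, C9 and O1 form a ring of four atoms. New in the product is a three-membered ring of C8, C7 and the nitrogen. In it C8 bears its methyl group and no oxygen, and C7 bears its methyl group and C9. C9, outside the ring, now bears O1 beside its hydrogen and methyl group.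

Both barriers count from the minimum at the reactant end of the path, at B3LYP-D3(BJ)/def2-SVP in the gas phase, with geometries and harmonic frequencies of that level; in this class one molecule passes through the saddle point. At absolute zero the vibrations still hold energy, the zero-point energy; its change up to the saddle point corrects the electronic barrier. The electronic barrier of this step, 82.4 kcal/mol, becomes 79.4 kcal/mol with zero-point energy: the correction amounts to -3.0 kcal/mol. In the 120 steps counted for this class the median correction is -2.5 kcal/mol, four in five from -3.4 kcal/mol to -1.7 kcal/mol; this step's correction lies inside that range. Taking 2.5 kcal/mol off the electronic barrier of each of these steps gave the one with zero-point energy to within 0.9 kcal/mol in at least four cases in five: the margin to keep. What the median correction gives here, 79.9 kcal/mol, misses the computed 79.4 kcal/mol by 0.5 kcal/mol: inside the margin.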